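`FC(F)(F)[C:6]#[N+:9][O-:5].C[C:7]1=[CH:8]CCC1=O`

The ring of reacting atoms in which the bonds change has five members: C6, N9 and O5 from one molecule, C7 and C8 from the other. The three-atom unit belongs to trifluoroacetonitrile oxide, `FC(F)(F)[C:6]#[N+:9][O-:5]`. Its chain runs from O5, which carries the formal negative charge, through N9, which carries the formal positive charge, to C6, and N9 is drawn with a triple bond to C6. A trifluoromethyl group sits on C6 as the sole substituent of this carbon. The two-atom unit is the ring double bond between C7 and C8 of a methyl-substituted cyclopentenone, `C[C:7]1=[CH:8]CCC1=O`. The carbocycle of this molecule holds five atoms: C7, C8, two methylene carbons and the carbonyl carbon. C7 bears the methyl group and is bonded directly to the carbonyl carbon. C8 bears one hydrogen and is bonded to a methylene carbon. The carbonyl group therefore stands next to C7, one atom away from C8, and its oxygen lies outside the ring of reacting atoms.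

The whole change is written `FC(F)(F)[C:6]#[N+:9][O-:5].C[C:7]1=[CH:8]CCC1=O>>C[C@@:7]12C(=O)CC[C@@H:8]1[O:5][N:9]=[C:6]2C(F)(F)F`. Two bonds form: C6-C7 forms between the carbon that carries the trifluoromethyl group and the carbon that carries the methyl group, and O5-C8 forms between the oxygen and the carbon that carries the hydrogen. In the same step, C6-N9 drops to a double bond and C7-C8 drops to a single bond. The product, `C[C@@:7]12C(=O)CC[C@@H:8]1[O:5][N:9]=[C:6]2C(F)(F)F`, is bicyclic: an isoxazoline ring made up of O5, N9, C6, C7 and C8 shares the atoms C7 and C8 with a cyclopentanone ring. The trifluoromethyl group stays on C6, now a member of the isoxazoline ring. The methyl group stays on C7, which ends up bonded to four carbons: the methyl carbon, the carbonyl carbon, C6 and C8. C8 keeps its hydrogen and its methylene neighbour and now carries O5. The ketone stands intact beside C7, at the ring fusion.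

This reaction's class has a card, which rests on 31 reactions of our own computing; each is, as drawn, a 1,3-dipolar cycloaddition of a nitrile oxide to an alkene, and has a path that joins its two ends; all of them pair a nitrile oxide with a cyclic enone, come from parent structures in which the group on the nitrile oxide's carbon and the group on the double-bond carbon beside the carbonyl carbon of the cyclopentenone are varied, and have 13 to 17 non-hydrogen atoms in all. At ωB97M-V/def2-TZVP//B3LYP-D3(BJ)/def2-SVP in the gas phase, all energies are electronic; a barrier counts from the separated molecules. The card's barriers have a median of 11.9 kcal/mol; eight of ten lie between 7.8 kcal/mol and 14.8 kcal/mol. The card's test on itself: each member is left out in turn and given the median of the others; the mean absolute error is 2.2 kcal/mol, and 58% of the estimates lie within two kcal/mol. This reaction's own estimate, made without it, is 11.7 kcal/mol. Calculated, the barrier is 12.8 kcal/mol. Against the card's middle eight tenths this barrier lies inside the span. The estimate is 1.1 kcal/mol too low; this miss is smaller than the card's mean error, 2.2 kcal/mol. At the saddle point, for C6-C7 the card's middle eight tenths run from 2.10 Å to 2.29 Å, the card's estimate is 2.20 Å, the calculated length 2.23 Å; for O5-C8 the card's middle eight tenths run from 2.11 Å to 2.58 Å, the card's estimate is 2.41 Å, the calculated length 2.32 Å. By how far its bonds have changed, this is an early transition state.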